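`O=C(C(F)(F)F)[C:5](CCC/[CH:2]=[CH:8]/[CH:4]=[CH2:7])=[CH2:9]`

I start at C5. It carries the trifluoroacetyl group and a double bond to the methylene end C9. It also carries a chain of three methylene groups, and that chain ends at C2. C2 is double-bonded to C8. C8 is joined to C4, and C4 is double-bonded to the methylene end C7. So the reacting atoms sit at the two ends of one tethered molecule. I write the step down as drawn: `O=C(C(F)(F)F)[C:5](CCC/[CH:2]=[CH:8]/[CH:4]=[CH2:7])=[CH2:9]>>O=C(C(F)(F)F)[C@:5]12CCC[C@H:2]1[CH:8]=[CH:4][CH2:7][CH2:9]2`.

As drawn, from left to right, this step is an intramolecular Diels-Alder reaction.

I read the changes off the drawing. Two bonds form: C7-C9 and C2-C5. C4-C8 rises to a double bond. C7-C4, C8-C2 and C9-C5 each drop to a single bond. The drawn product has a five-membered ring fused to a six-membered ring.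

What would one expect from these structures alone? The forecaster reasoned that the trifluoroacetyl group would make the alkene electron-poor, with C9 as its electrophilic end. It expected C7 to be the most nucleophilic site of the diene. C7-C9 should therefore change before C2-C5. The forecaster assumed one concerted motion, with a single stage and no intermediate. The forecaster reasoned that the carbonyl group and the dispersion correction would both help keep the barrier down. The transition state should lie midway along the path, so the forecaster judged it central.

Now I need numbers. The level is B3LYP-D3(BJ)/def2-SVP in the gas phase and the energies are given in electronic energy, unless something else is named; a barrier is counted from the minimum at the reactant end of the path. By bond order is meant the Wiberg bond order in the IAO basis, by charge the IAO charge.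

I look at C7-C9 and C2-C5 now. At 27% of the stretch of the path in which the bonds change the electronic energy at B3LYP-D3(BJ)/def2-SVP in the gas phase is 11.9 kcal/mol above the minimum at the reactant end of the path, with C7-C9 at 2.43 Å (bond order 0.18), C2-C5 at 2.60 Å (0.09).

Where does the transition state lie? The transition state comes at 43% of the stretch of the path in which the bonds change. The blind forecast that the transition state would be central does not hold: judged by how far the bond changes have come, the transition state is early.

Next I want the height of that saddle point. The calculation gives a barrier in electronic energy above the minimum at the reactant end of the path at B3LYP-D3(BJ)/def2-SVP in the gas phase that comes to 14.3 kcal/mol. Beside it stands a barrier in electronic energy above the minimum at the reactant end of the path at ωB97M-V/def2-TZVP//B3LYP-D3(BJ)/def2-SVP in the gas phase that comes to 21.1 kcal/mol. The blind forecast of 20.0 kcal/mol for the barrier in electronic energy above the minimum at the reactant end of the path at B3LYP-D3(BJ)/def2-SVP in the gas phase was 5.7 kcal/mol too high.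

How do the two new bonds compare at the saddle point? At the transition state, C2-C5 is less advanced than C7-C9. Now the sequence along the path. The blind forecast that C7-C9 would change before C2-C5 along the path has the numbers leaning in its favour: they put C7-C9 ahead, though not by enough on every measure for a firm call.

How many stages does the path have? The forecast that the path would run in one stage holds: the path has a single stage.

I go on with C7-C9 and C2-C5 once more. At 76% of the stretch of the path in which the bonds change the electronic energy at B3LYP-D3(BJ)/def2-SVP in the gas phase is 4.9 kcal/mol below the minimum at the reactant end of the path, with C7-C9 at 1.66 Å (bond order 0.92), C2-C5 at 2.15 Å (0.59).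

At 76% of that stretch the path is not yet at its end: the energy there lies 25.6 kcal/mol above the minimum at the product end of the path. The step has a reaction energy of -30.5 kcal/mol in electronic energy between the minima at the two ends of the path at B3LYP-D3(BJ)/def2-SVP in the gas phase.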